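Start with what hangs on the reacting atoms in `Fc1ccc([C@H:7]([CH2:4][CH:1]=[CH2:3])[CH:8]=[CH2:6])cc1>>Fc1ccc(/[CH:7]=[CH:8]\[CH2:6][CH2:3][CH:1]=[CH2:4])cc1`: C7 carries a para-fluorophenyl ring, one hydrogen, a vinyl group and an allyl group. The step drawn here, read from left to right, is a Cope rearrangement.

C7 is the one stereocentre of the reactant, with four different groups on it. The fluorine stands para to C7 on the aryl ring. Beyond the carbon skeleton itself, that aryl ring is the one substituent on the six reacting carbons, and every other position on them holds hydrogen. The vinyl group is C8 and C6, with C6 as its methylene end. The allyl group is C4, C1 and C3: C4 is the methylene carbon bonded to C7, and C3 is the methylene end of its double bond. Read along the skeleton, C3, C1, C4, C7, C8 and C6 make a line of six carbons with a double bond at each end and the single bond C4-C7 in the middle.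

In the step, C3-C6 forms, joining the two methylene ends, and C4-C7 breaks. C1-C4 rises to a double bond and C3-C1 drops to a single bond. C7-C8 rises to a double bond and C8-C6 drops to a single bond. The product is an open chain of the same six carbons. C7 now bears the aryl ring and one hydrogen on a double bond to C8, drawn cis, with the aryl ring and C6 on the same side. C6 and C3 are two methylene carbons in a row, and C1 and C4 form a vinyl group at the end of the chain. The stereocentre at C7 is gone, and the product has none.

Electronic energies in the gas phase, barriers from the reactant at its lowest located minimum; both levels on geometries from B3LYP-D3(BJ)/def2-SVP. At B3LYP/def2-SVP this step's barrier is 35.4 kcal/mol, at B3LYP-D3(BJ)/def2-SVP 31.7 kcal/mol: a move by -3.7 kcal/mol. The 506 steps of its class computed alike show -2.6 kcal/mol in the median for that change, eight of ten between -5.0 kcal/mol and -1.6 kcal/mol: this step lies inside that span. Add the class's median to a barrier at B3LYP/def2-SVP: in eight of ten or more of these steps the sum lay within 2.4 kcal/mol of the barrier at B3LYP-D3(BJ)/def2-SVP; on a next step of the class allow for as much. On this step itself 35.4 kcal/mol with the median added gives 32.8 kcal/mol, 1.1 kcal/mol from the 31.7 kcal/mol at B3LYP-D3(BJ)/def2-SVP: within that allowance.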